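I start with the drawing: `CC/[CH:5]=[N+:1](/C)[O-:7].C/[CH:9]=[CH:2]/CC#N>>CC[C@@H:5]1[N:1](C)[O:7][C@@H:2](CC#N)[C@@H:9]1C`. C5 carries an ethyl group and N1 carries a methyl group. O7 is the negatively charged atom on N1. C9 carries a methyl group. C2 carries a cyanomethyl group, so the cyano group stands one carbon away from C2. C5-C9 and O7-C2 are the two new bonds. C5-N1 drops to a single bond. C9-C2 drops to a single bond. A five-membered ring of C5, N1, O7, C2 and C9 closes.

As drawn, from left to right, this step is a 1,3-dipolar cycloaddition of a nitrone to an alkene.

What would the structures lead one to expect? The forecaster reasoned that the cyano group could not conjugate with the double bond. It thought that this group could exert only a mild inductive pull. The forecaster judged the alkene to be essentially neutral and unactivated. It judged the ethyl and methyl groups of the nitrone to be weakly donating. The forecaster inferred that neither partner would be strongly polarized. It expected a moderate frontier orbital gap. The barrier should then be somewhat higher than for an alkene with a conjugating acceptor. For the energy of the whole step, the forecaster reasoned that two pi bonds would be traded for two sigma bonds. It expected a strongly exothermic result.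

Now I need numbers. Energies are given in electronic energy at ωB97M-V/def2-TZVP//B3LYP-D3(BJ)/def2-SVP in the gas phase and a barrier is counted from the separated molecules, unless something else is named. I begin with the bare electronic energy. The calculation puts the saddle point at a 17.5 kcal/mol barrier at ωB97M-V/def2-TZVP//B3LYP-D3(BJ)/def2-SVP in the gas phase, in electronic energy, above the separated molecules. The blind forecast of 19.5 kcal/mol for the barrier in electronic energy above the separated molecules at ωB97M-V/def2-TZVP//B3LYP-D3(BJ)/def2-SVP in the gas phase came out 2.0 kcal/mol too high, which counts as a hit.

I go on to the next kind of energy. Zero-point energy is the vibrational energy that a molecule keeps even in its lowest state. With it I get a 19.2 kcal/mol barrier at ωB97M-V/def2-TZVP//B3LYP-D3(BJ)/def2-SVP in the gas phase, in electronic energy with zero-point energy, above the separated molecules. Enthalpy comes next, with an 18.4 kcal/mol barrier at ωB97M-V/def2-TZVP//B3LYP-D3(BJ)/def2-SVP in the gas phase, in enthalpy, above the separated molecules. Then I take free energy and write down a 32.7 kcal/mol barrier at ωB97M-V/def2-TZVP//B3LYP-D3(BJ)/def2-SVP in the gas phase, in free energy (harmonic, 1 atm), above the separated molecules. The treatment of the low modes gives a 33.3 kcal/mol barrier at ωB97M-V/def2-TZVP//B3LYP-D3(BJ)/def2-SVP in the gas phase, in free energy (low modes after Grimme, 1 atm), above the separated molecules. Now the standard state. The harmonic treatment there yields a 30.8 kcal/mol barrier at ωB97M-V/def2-TZVP//B3LYP-D3(BJ)/def2-SVP in the gas phase, in free energy (harmonic, 1 M), above the separated molecules. The low-mode treatment yields a 31.4 kcal/mol barrier at ωB97M-V/def2-TZVP//B3LYP-D3(BJ)/def2-SVP in the gas phase, in free energy (low modes after Grimme, 1 M), above the separated molecules.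

Now I move the zero from the separated molecules to the complex that they form. The same saddle point carries a 25.9 kcal/mol barrier at ωB97M-V/def2-TZVP//B3LYP-D3(BJ)/def2-SVP in the gas phase, in electronic energy, above the complex of the two partners. In free energy it carries a 29.8 kcal/mol barrier at ωB97M-V/def2-TZVP//B3LYP-D3(BJ)/def2-SVP in the gas phase, in free energy (harmonic, 1 atm), above the complex of the two partners. I compare the two zeros once more, now on the geometry level. Counted from the complex of the two partners the barrier in electronic energy at B3LYP-D3(BJ)/def2-SVP in the gas phase is 10.7 kcal/mol higher than counted from the separated molecules. One caution: in a basis of this size each partner borrows the other's basis functions once the two are close, which lowers the complex and the transition state by a few kcal/mol against the separated molecules (basis-set superposition).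

Last, where the step leads. The separate molecules show a reaction energy of -32.5 kcal/mol at ωB97M-V/def2-TZVP//B3LYP-D3(BJ)/def2-SVP in the gas phase, in electronic energy, between the separate, relaxed molecules of the two sides. The blind forecast of -31.0 kcal/mol for the reaction energy in electronic energy between the separate, relaxed molecules of the two sides at ωB97M-V/def2-TZVP//B3LYP-D3(BJ)/def2-SVP in the gas phase came out 1.5 kcal/mol too high, which counts as a hit. The path shows a reaction energy of -24.1 kcal/mol at ωB97M-V/def2-TZVP//B3LYP-D3(BJ)/def2-SVP in the gas phase, in electronic energy, between the minima at the two ends of the path.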